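At the reactant end of the path stands `O=CC1CCC1`, a saturated four-membered carbon ring with a formyl group on one ring carbon. At the other end stands `O=CCC1CC1`, a three-membered carbon ring with a two-carbon side chain that ends in the formyl group. With labels on the reacting atoms, the reaction is written `O=[CH:9][CH:5]1C[CH2:6][CH2:2]1>>O=[CH:9][CH2:2][CH:5]1C[CH2:6]1`. In the reactant, the formyl carbon C9 is bonded to the ring carbon C5. C5 has C2 as one ring neighbour, and C2 is bonded in turn to C6. C6 is linked to C5 through the unlabelled methylene carbon of the ring. In the product, C9 is bonded to C2, which now stands as a methylene link between the formyl carbon and C5. C5 and C6 are directly bonded, with the unlabelled methylene carbon as the third atom of the small ring. C9-C2 and C5-C6 are the new bonds; C9-C5 and C6-C2 are lost. The formyl group therefore changes its carbon, from C5 to C2, and the four-membered ring gives way to a three-membered one. In the transition state, C9, C2, C6 and C5 form a ring of four atoms, and each edge of that ring is one of the changing bonds. Open are the height of the climb, the place of the saddle point and the sequence of the four changes.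

Barriers are counted from the minimum at the reactant end of the path; unless something else is named they are given in electronic energy, in the gas phase, at B3LYP-D3(BJ)/def2-SVP. The charges are IAO charges and the bond orders are of Wiberg's kind, in the IAO basis. Where on the path does the transition state lie? The transition state lies at 47% of the stretch of the path in which the bonds change. At this saddle point, C9-C2 and C5-C6 are the bonds to compare with C9-C5 and C6-C2. On the computed path, at 47% of the stretch of the path in which the bonds change the electronic energy at B3LYP-D3(BJ)/def2-SVP in the gas phase is 94.5 kcal/mol above the minimum at the reactant end of the path, with C9-C2 at 1.57 Å (bond order 0.81), C5-C6 at 1.85 Å (0.42), C9-C5 at 1.54 Å (0.82), C6-C2 at 2.10 Å (0.42). The climb to this saddle point comes out as a 94.5 kcal/mol barrier in electronic energy above the minimum at the reactant end of the path at B3LYP-D3(BJ)/def2-SVP in the gas phase. Beside it stands a 90.8 kcal/mol barrier in electronic energy above the minimum at the reactant end of the path at ωB97M-V/def2-TZVP//B3LYP-D3(BJ)/def2-SVP in the gas phase. How far have the four bonds moved by this point? The four forming and breaking bonds have made 50% of their change in bond order at the transition state, on average: by that measure (under 40% early, over 60% late) it is central; where it lies on the way, in per cent of the stretch, is another measure. Do the four bonds change together or one after the other? Along the path C5-C6 lags behind C9-C2, and along the path C5-C6 changes before C9-C5. Of the two bonds that break, along the path C6-C2 changes before C9-C5. The path runs in one stage.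

Next the eye goes to C9-C5 and C6-C2, the two bonds that are lost. Then, at 77% of the stretch of the path in which the bonds change the electronic energy at B3LYP-D3(BJ)/def2-SVP in the gas phase is 72.9 kcal/mol above the minimum at the reactant end of the path, with C9-C2 at 1.46 Å (bond order 1.01), C5-C6 at 1.66 Å (0.77), C9-C5 at 1.77 Å (0.43), C6-C2 at 2.31 Å (0.07). At 77% of that stretch the path is not yet at its end: the energy there lies 69.2 kcal/mol above the minimum at the product end of the path. The calculation gives a 3.7 kcal/mol reaction energy in electronic energy between the minima at the two ends of the path at B3LYP-D3(BJ)/def2-SVP in the gas phase.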